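Notes on one step, for later. Left-hand partner: `CC[N+:6](=[CH2:5])[O-:3]`. C5 is a plain methylene end: two hydrogens and a double bond to N6. N6 carries the ethyl group and O3 and has the formal plus charge, while O3 is a terminal oxygen with the formal minus charge. So C5, N6 and O3 make a chain of three atoms, with the ethyl group on the middle one. Right-hand partner: `CO[C:7]#[CH:1]`. Its triple bond runs from C7, which carries the methoxy group through the ether oxygen, to C1, which carries one hydrogen. So the methoxy group stands directly on a reacting carbon, and the ethyl group stands on the nitrogen in the middle of the chain.

Which ends meet? The drawn product answers that: `CC[N:6]1[CH2:5][C:7](OC)=[CH:1][O:3]1`. Here C5 is bonded to C7 and O3 is bonded to C1, so the methylene carbon ends up on the methoxy-bearing carbon and the oxygen ends up on the carbon with the hydrogen. Two bonds form in this one step, C5-C7 and O3-C1. Reading round the product, the ring runs N6, C5, C7, C1, O3 and back to N6: five atoms, with the ethyl group on N6 and the methoxy group on C7. C5-N6 drops to a single bond, so C5 is now a ring methylene between N6 and C7. C7-C1 goes from triple to double as drawn, and that double bond lies inside the ring. Both formal charges are gone in the product, where N6 and O3 are neutral and still bonded to each other. Every atom of both partners is in the product.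

How high does the saddle point between the paired partners and this ring stand?

No structure was relaxed in a solvent: each number there rests on single points at the gas-phase geometries and is set against the gas phase; energies are electronic, at B3LYP-D3(BJ)/def2-SVP, the barrier counted from the complex of the two partners; 0.5 kcal/mol or less counts as about the same. The calculation gives this step a barrier of 15.9 kcal/mol in the gas phase. For acetonitrile, the conductor-like model raises the barrier by 2.4 kcal/mol; SMD raises it by 1.6 kcal/mol. For toluene, the conductor-like model raises the barrier by 1.3 kcal/mol; SMD raises it by 0.6 kcal/mol. Acetonitrile leaves the barrier 1.1 kcal/mol above where toluene leaves it, both in the conductor-like model. Charges are IAO charges. The labelled atoms are C1 and C7 of the triple bond and O3, C5 and N6 of the other partner; at them C5-C7 and O3-C1 form, C5-N6 drops to a single bond and C7-C1 drops to a double bond. Signs aside, the labelled atoms bear 0.30 e less charge at the transition state than at the reactant end of the path. In every 100 steps computed alike whose labelled atoms bear over 0.10 e less charge, signs aside, at the transition state, acetonitrile in the conductor-like model lowers the barrier in 31, raises it in 33 and leaves it about the same in 36: this step belongs to the 33 with the higher barrier; in SMD acetonitrile raises this step's barrier.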